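How high is the barrier when rhodium takes this aromatic carbon? Turn to the drawing: `[Rh+2:2]<-1<-2<-3<-4(<-[c-]5(C)[c]4([c]3([c]1([c]25C)C)C)C)([O:5]C(C(C)(C)C)=[O:1])<-[n:6]1c(c2CSCc2nc1-c1cccc[cH:7]1)[NH:3]c1ccc(cc1)CC(=O)O>>[Rh+2:2]<-1<-2<-3<-4<-5([c:7]6c(cccc6)-c6[n:6]5c(c5c(n6)CSC5)[NH:3]c5ccc(cc5)CC(=O)O)(<-[c]5(C)[c]4(C)[c]3([c]2(C)[c-]15C)C)<-[O:5]=C(C(C)(C)C)[OH:1]`

The step is a metalation of an aromatic carbon by rhodium, with the proton passed to a bound carboxylate. By the drawing, Rh2-C7 and H7-O1 form, and C7-H7 breaks. Both geometries and energies come from the neural network potential OrbMol v2. What sits on the metal? The ligands of Rh2 at the start include pentamethylcyclopentadienyl and pivalate. The carboxylate holds on through O5 and leaves O1 free. N6 of the pyrimidine ring also sits on Rh2, with the phenyl ring that carries C7 on one neighbouring carbon and the amino group that carries H3 on the other. At the start C7 is within reach of Rh2, a contact that is not drawn. The system carries a single positive charge overall, with no counterion. Opening the carboxylate chelate comes before this step and is not in the barrier.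

The forecast was made blind, from the drawing, the kind of step and a note on the starting form, with no number in view. The forecaster took the metal for a cationic, electron-poor centre and picked the free oxygen O1 as the internal base. With C7 already touching Rh2, the start looked pre-organised, needing little beyond a turn of the ring that pointed C7-H7 at O1, after which a six-membered array would form with a five-membered metallacycle around N6. Pivalate seemed a fairly strong base and the positive metal seemed to make H7 acidic, so the forecaster pictured a moderate barrier, with some cost from the methyl-bearing ring and the tert-butyl group, and a little extra if H3 held the carboxylate at the start. At the saddle point the proton was placed in mid-transfer, still closer to carbon, with the bond from Rh2 to C7 almost formed. The end was judged mildly downhill, as a strong rhodium-aryl bond replaced an anionic oxygen donor while pivalic acid stayed on through O5.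

What did the calculation find? Rh2-C7 moves from 2.61 Å in the first minimum to 2.21 Å at the saddle and to 2.04 Å in the second minimum. The guess for Rh2-C7 in the transition structure, 2.23 Å, was 0.02 Å too long. C7-H7 is 1.09 Å in the first minimum and 1.35 Å in the transition structure. The guess of 1.36 Å for C7-H7 at the saddle lay 0.01 Å too long. H7-O1 runs from 1.31 Å at the saddle point to 0.99 Å in the second minimum, and the angle C7-H7-O1 measures 165° in the transition structure. Rh2-N6 passes from 2.14 Å in the first minimum to 2.12 Å at the transition state and to 2.11 Å in the second minimum, and Rh2-O5 goes from 2.07 Å in the first minimum to 2.11 Å at the saddle and to 2.17 Å in the second minimum. The angle N6-Rh2-C7 is 77° at the transition state and 79° in the second minimum. And what becomes of H3? In the first minimum H3···O5 is 1.9 Å, at the saddle point 2.0 Å, in the second minimum 2.3 Å.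

Now the energies. OrbMol v2 aims to copy ωB97M-V/def2-TZVPD; a small network trained at this level on similar steps corrected its electronic energies. Zero-point energy is not part of the electronic energies, while a hydrogen moves in this step. Gas-phase electronic energy is meant, measured from the starting form. The path crosses a barrier of 11.6 kcal/mol. The path started from one starting conformer. The guess of 11.5 kcal/mol for the barrier turned out 0.1 kcal/mol too low. The remaining steps of the cycle were not calculated. Counted from the start, the final form is 2.1 kcal/mol lower. The guess of -3.0 kcal/mol for end minus start was 0.9 kcal/mol too low.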